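I start at the reactant end of the path and read the molecule as drawn. The reaction is `C[Si](C)(C)[C:2](=[CH2:9])[CH2:8][S@:7](C)=[O:4]>>C[Si](C)(C)[C:2]([CH2:9][O:4][S:7]C)=[CH2:8]`.

I take the left side atom by atom. C2 carries the trimethylsilyl group. C2 is double-bonded to C9, a terminal methylene carbon. C2 is single-bonded to C8, a methylene carbon too. So C9, C2 and C8 form a chain of three carbons. C8 is joined to S7. S7 carries a methyl group and is double-bonded to O4. The drawing marks S7 as a stereocentre. No atom has a formal charge as drawn.

Now the right side. O4 is joined to C9 and to S7. C2 is double-bonded to C8. The trimethylsilyl group still stands on C2, and the methyl group still stands on S7. The drawing has no stereo mark at S7 here. On both sides C8 and C9 each carry two hydrogens. The chain of C9, C2 and C8 stays intact. S7 and O4 stay joined. S7 now has two single bonds, one to O4 and one to its methyl group.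

I commit to the bookkeeping. C9-O4 forms. C8-S7 breaks. C2-C8 rises to a double bond. C9-C2 drops to a single bond. S7-O4 drops to a single bond.

As drawn, from left to right, this step is a [2,3]-sigmatropic rearrangement of an allylic sulfoxide or selenoxide (the Mislow-Evans type).

I list the atoms in play: C9, C2, C8, S7 and O4. At the transition state these reacting atoms form a ring of five atoms. Along the path the bonds change in one stage.

Now I fix my conventions. For the energies, the level is B3LYP-D3(BJ)/def2-SVP in the gas phase and the energies are given in electronic energy, unless something else is named; a barrier is counted from the minimum at the reactant end of the path. For the bonds, by bond order is meant the Wiberg bond order in the IAO basis, by charge the IAO charge.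

Where does the transition state lie? The transition state comes at 49% of the stretch of the path in which the bonds change. How high is it? The climb comes out as a 12.6 kcal/mol barrier in electronic energy above the minimum at the reactant end of the path at B3LYP-D3(BJ)/def2-SVP in the gas phase. Beside it stands a 24.7 kcal/mol barrier in electronic energy above the minimum at the reactant end of the path at ωB97M-V/def2-TZVP//B3LYP-D3(BJ)/def2-SVP in the gas phase.

I look at C9-O4 and C8-S7 at the top. At 49% of the stretch of the path in which the bonds change the electronic energy at B3LYP-D3(BJ)/def2-SVP in the gas phase is 12.6 kcal/mol above the minimum at the reactant end of the path, with C9-O4 at 2.07 Å (bond order 0.36), C8-S7 at 2.45 Å (0.38). How far have the two bonds come there, by bond order? The two forming and breaking bonds have made 45% of their change in bond order at the transition state, on average: by that measure (under 40% early, over 60% late) it is central; where it lies on the way, in per cent of the stretch, is another measure.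

Then I turn to O4 on C9 and to S7 on C8 once more. At 97% of the stretch of the path in which the bonds change the electronic energy at B3LYP-D3(BJ)/def2-SVP in the gas phase is 2.5 kcal/mol below the minimum at the reactant end of the path, with C9-O4 at 1.47 Å (bond order 0.89), C8-S7 at 2.85 Å (0.06). At 97% of that stretch the path is not yet at its end: the energy there lies 8.2 kcal/mol above the minimum at the product end of the path. The path as a whole has a reaction energy of -10.7 kcal/mol in electronic energy between the minima at the two ends of the path at B3LYP-D3(BJ)/def2-SVP in the gas phase. Oxidised sulfur needs a larger basis than def2-SVP. On the same geometries the more reliable ωB97M-V/def2-TZVP gives this step a reaction energy of -0.4 kcal/mol. By experiment, the equilibrium between an allylic sulfoxide and its sulfenate usually lies on the side of the sulfoxide.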